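The forecaster thought at once of a methyl group that would change its carbon while the chain beneath it stays intact. The step in question is `C[C:3]([C:5](O)(O)[CH3:8])=[C:6]=N>>[H]/N=[C:6](\[C:3](C)=[C:5](O)O)[CH3:8]`.

What do the drawn structures say? In the reactant `C[C:3](=[C:6]=N)[C:5]([CH3:8])(O)O` the methyl carbon C8 is bonded to C5, the carbon with the two hydroxyl groups. In the product `[H]/N=[C:6](/[CH3:8])[C:3](C)=[C:5](O)O` it is bonded to C6, the carbon next to nitrogen. C8-C5 breaks and C8-C6 forms. C5-C3 rises to a double bond, and C3-C6 drops to a single bond. The reacting atoms C8, C5, C3 and C6 form a ring of four atoms at the transition state.

How high would the barrier be? The forecaster reasoned that a methyl group has neither a lone pair nor a pi system to support a bridged arrangement. It reasoned that C8 would have to be partly bonded to C5 and to C6 at once, and that both partial bonds should be long and weak. The forecaster thought that the lone pairs of the two hydroxyl groups could ease the departure from C5. It also thought that C6 should take up the incoming group readily, with nitrogen expected to carry the negative charge that builds. Even with this help the forecaster expected the shift to be a costly one.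

Where would the transition state lie, and how long would the two partial bonds be? The forecaster argued that a bridged methyl group should need both partial bonds developed to a like degree. From this it expected a central transition state, with lengths for C8-C5 and C8-C6 that should lie close to each other.

What does the saddle point look like in the calculation? It shows lengths of 2.22 Å for C8-C5 and 2.02 Å for C8-C6 at the transition state. For what comes next, charges are IAO charges and bond orders are Wiberg bond orders in the IAO basis, at B3LYP-D3(BJ)/def2-SVP on the data set's geometries. The migrating carbon keeps a bond order of 0.33 for C8-C5 at the transition state and has a bond order of 0.47 for C8-C6. On the change of each: C8-C5 has made 66% of its change in bond order, and C8-C6 has made 46% of its change in bond order. For the pair, on average the two forming and breaking bonds stand at 56% of their change in bond order. The chain beneath shows a bond order of 1.47 for C3-C6 and a bond order of 1.11 for C5-C3.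

How is the charge spread over the reacting atoms? The calculation gives C8 with a charge of -0.55 e, beside C6 with a charge of 0.22 e and C5 with a charge of 0.51 e.

Now the energies, and a word on how they are counted: what follows is electronic energy at B3LYP-D3/TZVP in the gas phase wherever nothing else is named, with each barrier counted from the reactant as the data set optimised it on its own. The RGD1 data set gives the energies, at B3LYP-D3/TZVP; ours, on the set's geometries, are the bond orders and charges, at B3LYP-D3(BJ)/def2-SVP; the set assigned the saddle point to this reaction with a trained classifier, and it reports no path followed from it at a DFT level. The data set lists this step in the opposite direction: the side told here as the reactant is the one that it lists as the product, and the barrier told here is counted from the data set's own energies of the saddle point and of that side.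

How high is the climb? The calculation gives a barrier of 71.1 kcal/mol in electronic energy at B3LYP-D3/TZVP in the gas phase (above the reactant as the data set optimised it on its own).

How do the two sides stand to each other? The calculation gives a reaction energy in electronic energy at B3LYP-D3/TZVP in the gas phase (between the molecules of the two sides, each as the data set optimised it on its own) that comes to -10.9 kcal/mol.

And the way back? For that direction the calculation gives a reverse barrier in electronic energy at B3LYP-D3/TZVP in the gas phase (above the product as the data set optimised it on its own) that comes to 82.0 kcal/mol.

What became of the forecast, item by item? On the barrier: the blind forecast of 42.0 kcal/mol for the barrier in electronic energy at B3LYP-D3/TZVP in the gas phase (above the reactant as the data set optimised it on its own) lies 29.1 kcal/mol under the calculated value.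

On the place of the saddle point: the blind forecast that the transition state would be central holds: the saddle point is central.

On the breaking bond: the blind forecast of 2.10 Å for C8-C5 at the transition state is 0.12 Å shorter than the calculated value and counts as a hit.

On the forming bond: the forecast of 2.15 Å for C8-C6 is 0.13 Å longer than the calculated value and counts as a hit.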